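Two cyclobutane rings and a sulfur-bearing ester group sit at the reacting atoms of `CS[C:9](=[S:4])[O:7][C:3]1([CH:1]2CCC2)CCC1>>CS[C:9]([SH:4])=[O:7].C1C[C:3](=[C:1]2CCC2)C1`. As drawn, from left to right, this step is a Chugaev elimination. On the left stands a single molecule. C3 is a carbon of one cyclobutane ring; beyond its two ring neighbours it carries O7 and C1, and it bears no hydrogen. C1 is a carbon of the second cyclobutane ring; beyond its two ring neighbours it carries C3 and H1. O7 bridges C3 and C9. C9 holds a double bond to S4 and a single bond to the sulfur of a methylthio group, and S4 has no other partner. On the right stand two molecules, and no atom on either side bears a formal charge. One is `C1C[C:3](=[C:1]2CCC2)C1`, the two cyclobutane rings joined at C3 and C1. The other is `CS[C:9](=[O:7])[SH:4]`, built around C9. H1 passes from C1 to S4, and H1-S4 is the new bond. H1-C1 and C3-O7 are gone. C1-C3 rises to a double bond, O7-C9 rises to a double bond, and C9-S4 drops to a single bond. The two levels differ in how the energy is computed, not in the structures: the geometries are those of B3LYP-D3(BJ)/def2-SVP; all energies are electronic energies in the gas phase; by reaction energy is meant the difference between the separate, relaxed molecules of the two sides. This step's reaction energy reads 16.7 kcal/mol at B3LYP-D3(BJ)/def2-SVP and 10.9 kcal/mol at B3LYP-D3(BJ)/def2-TZVP: a shift of -5.8 kcal/mol. Among the 224 steps counted for this class, the same change of level shifts the reaction energy by -6.0 kcal/mol in the median, by -7.4 kcal/mol to -5.0 kcal/mol in eight of ten; this step, one of those counted, lies inside that span. As to a further step of the class, the estimate of the reaction energy at B3LYP-D3(BJ)/def2-TZVP is the value at B3LYP-D3(BJ)/def2-SVP less 6.0 kcal/mol, allowing 1.4 kcal/mol, as far as that span reaches from the median; it is the shift's spread that the margin measures: how near either level comes to the true value is another matter. On this step: 16.7 kcal/mol less 6.0 kcal/mol gives 10.7 kcal/mol; the value computed at B3LYP-D3(BJ)/def2-TZVP is 10.9 kcal/mol, 0.2 kcal/mol away, inside the margin; taken over unchanged, the value at B3LYP-D3(BJ)/def2-SVP would lie 5.8 kcal/mol from the one at B3LYP-D3(BJ)/def2-TZVP.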